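The bonds to be made and broken are those of the labelled reaction `Fc1cccc([C:1]([CH:9]=[C:7]=[O:3])=[O:8])c1.C[C:6](C(F)(F)F)=[O:4]>>C[C@:6]1(C(F)(F)F)[O:8][C:1](c2cccc(F)c2)=[CH:9][C:7](=[O:3])[O:4]1`. The step drawn here, read from left to right, is a [4+2] cycloaddition of an alpha-oxoketene with a carbonyl compound to a 1,3-dioxin-4-one. On the left stand two molecules. The alpha-oxoketene holds a ketone group, C1 with its oxygen O8, and a ketene unit running from C9 through C7 to O3; the aryl group on C1 is a benzene ring with fluorine meta to C1. The carbonyl compound is a ketone with O4 as its oxygen, and its carbonyl carbon C6 carries a methyl group and a trifluoromethyl group. On the right stands one molecule, with a six-membered ring that holds two oxygen atoms. Two bonds form. O8-C6 joins the ketone oxygen of the alpha-oxoketene to the carbonyl carbon of the other molecule, and C7-O4 joins the ketene carbon to the carbonyl oxygen. No connection between two atoms breaks; what is gone on the product side is double bonds. O8-C1 drops to a single bond, C9-C7 drops to a single bond, and C6-O4 drops to a single bond. C1-C9 rises to a double bond, which places the aryl group on a ring alkene carbon. C7 becomes an ester carbon, doubly bonded to O3 and singly bonded to O4. C6, bonded to O8 and O4 on the product side, is drawn with one defined configuration. In this class two molecules become one; both reaction energies are taken between the separate, relaxed molecules of the two sides, the reactant side's energy being taken off the product side's; the geometries, the harmonic frequencies and the energies all come from one level, B3LYP-D3(BJ)/def2-SVP in the gas phase. This step's reaction energy is -33.3 kcal/mol in electronic energy and -28.9 kcal/mol with zero-point energy: a correction of +4.4 kcal/mol. Zero-point energy is what vibrations hold even at absolute zero; one molecule made from two has more vibrations than the two had together. Leaving the class aside and counting all 22,029 computed steps in which two molecules become one, none larger than 28 non-hydrogen atoms, +4.5 kcal/mol is the median correction, and from +3.4 kcal/mol to +5.6 kcal/mol lie four in five; so a step of no known class is estimated by its electronic reaction energy plus 4.5 kcal/mol, with 1.1 kcal/mol as the margin. That margin comes from the classes counted, most of them cycloadditions, and holds less often outside them. The 473 steps counted for this class have their median correction at +5.1 kcal/mol, and four in five of the corrections lie between +4.4 kcal/mol and +6.4 kcal/mol; this step lies at the lower end of that range. For a further step of the class: add 5.1 kcal/mol to its electronic reaction energy to obtain the one with zero-point energy; margin 1.3 kcal/mol, as far as that range reaches from the median; it is the correction's spread that the margin measures: how accurate the reaction energy is at this level is another matter. On this step, by the count of molecules alone, -33.3 kcal/mol plus 4.5 kcal/mol gives -28.8 kcal/mol, 0.1 kcal/mol from the computed -28.9 kcal/mol: inside the count's margin of 1.1 kcal/mol. With the class known, -33.3 kcal/mol plus 5.1 kcal/mol comes to -28.2 kcal/mol, which leaves 0.7 kcal/mol to the computed -28.9 kcal/mol, inside the class's margin of 1.3 kcal/mol; of the two the rule by the count of molecules lands nearer.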